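`COc1cccc(CC[S@@H+:5][SiH2-:1])c1>>COc1cccc(CC[S:5][SiH3:1])c1`

`Fc1ccc(CC[S@@H+:5][SiH2-:1])cc1>>Fc1ccc(CC[S:5][SiH3:1])cc1`

The two reactions drawn here belong to one class: read from left to right, each is a shift of a hydrogen from sulfur to silicon in the Lewis adduct of a silylene with a single thiol molecule, the second half of the insertion into the S-H bond, computed in the gas phase.

The single change between the two structures lies on the benzene ring. The 3-methoxyphenyl member carries a methoxy group on the ring carbon meta to the side chain, and the 4-fluorophenyl member carries a fluorine atom on the ring carbon para to that chain. The rest of the drawing is the same in both. From the ring, a chain of two methylene groups leads to S5, which bears a formal positive charge and has three bonds: to that chain, to H5 and to Si1. Si1 bears a formal negative charge and carries two hydrogens besides its bond to S5. In both members the Si1-H5 bond forms and the S5-H5 bond breaks. S5 stays joined to Si1 and to the chain, and neither atom bears a formal charge in the product. Each product is a neutral sulfide in which S5 links the chain to a silyl group, with three hydrogens on Si1. Neither the methoxy group nor the fluorine atom sits on an atom of a changing bond or next to one: the ring and the two methylene groups lie between each of them and S5.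

All barriers here are electronic energies from one level, B3LYP-D3(BJ)/def2-SVP; the zero of both barriers is the reactant at its lowest located minimum; two barriers that lie 1.0 kcal/mol or less apart count as too close to call; one set of geometries, from the gas phase, serves both media. In the gas phase the barrier is 16.1 kcal/mol for the 3-methoxyphenyl member and 17.5 kcal/mol for the 4-fluorophenyl member: the 3-methoxyphenyl member has the lower barrier, by 1.4 kcal/mol. The 3-methoxyphenyl member's barrier stands at 18.2 kcal/mol and the 4-fluorophenyl member's at 19.2 kcal/mol in a conductor-like polarizable continuum model of toluene; with 1.0 kcal/mol between the two, the barriers are too close to call. The change from the gas phase to the conductor-like model of toluene moves the 3-methoxyphenyl member's barrier by +2.1 kcal/mol and the 4-fluorophenyl member's by +1.7 kcal/mol; with its sign, as the 4-fluorophenyl member's barrier less the 3-methoxyphenyl member's, the gap reads +1.4 kcal/mol and then +1.0 kcal/mol: a move of 0.4 kcal/mol. Across 123 counted pairs of 117 reactions in this class, the median size of a barrier's move is 2.1 kcal/mol, that of a gap's move 0.2 kcal/mol; 0.4 kcal/mol or less is the move of eight gaps in ten; the order that is called in the gas phase, in 50 pairs, stands in the conductor-like model of toluene in 43, is turned round in none and is too close to call in 7; the class's count takes in this pair too. Should a further pair of this class come up, the gap in the gas phase stands for the gap in the conductor-like model of toluene, give or take 0.4 kcal/mol in eight cases of ten; the barriers themselves move at least twice as far: 2.1 kcal/mol in the median against 0.2 kcal/mol; these numbers leave aside how near the continuum model comes to the truth. Worked on this pair: a move of 0.4 kcal/mol, within the allowance of 0.4 kcal/mol; the 3-methoxyphenyl member has the lower barrier in the gas phase; in the conductor-like model of toluene the two are too close to call.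

How often such an estimate holds was counted on some computed cases of the class; for further cases it may hold less often.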